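The first thought on seeing the structures concerns what leaves between the two sides of `C[C@@:1]12[C@@H](C(F)(F)F)[C@H](C#N)[C@@H:2]([N:4]=[N:5]1)[N:9]=[N:7]2>>C[C:1]1=[N:5][N:4]=[CH:2][C@@H](C#N)[C@@H]1C(F)(F)F.[N:9]#[N:7]`. As drawn, from left to right, this step is a retro-Diels-Alder loss of dinitrogen from the bridged adduct of an azine and an alkene or allene. The reactant is a bridged bicycle with C1 and C2 as its bridgeheads, and three bridges join them. One bridge is the azo unit N4-N5, with N5 on C1 and N4 on C2. A second is the azo unit N7-N9, with N7 on C1 and N9 on C2. The third is a pair of saturated carbons: the one on C1 bears the trifluoromethyl group and the one on C2 bears the cyano group. C1 also carries a methyl group, and C2 carries a hydrogen. Any two bridges close a six-membered ring. From left to right, C1-N7 and N9-C2 break, and N7 and N9 leave as dinitrogen. N7-N9 rises to a triple bond, C1-N5 and C2-N4 each rise to a double bond and N4-N5 drops to a single bond, so a six-membered ring of C1, N5, N4, C2 and the two saturated carbons remains.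

The forecaster reasoned that the driving force would be enormous. The forecaster argued that dinitrogen was the most stable small molecule to release and that the new ring would gain a conjugated unit. Such a step should pass through an early transition state with both breaking bonds stretched only in part. The forecaster concluded that the same driving force should keep the barrier down. The forecaster reasoned that methyl-bearing C1 would tolerate partial positive character better than C2 with its lone hydrogen. It inferred that the N9-C2 distance would be the shorter of the two at the transition state. From these arguments the forecaster inferred a figure for the barrier and a figure for each breaking distance.

Now for the calculation, where unless something else is named, barriers are counted from the reactant at its lowest located minimum and given in electronic energy, in the gas phase, at ωB97M-V/def2-TZVP//B3LYP-D3(BJ)/def2-SVP. This step has a barrier of 11.4 kcal/mol at ωB97M-V/def2-TZVP//B3LYP-D3(BJ)/def2-SVP in the gas phase, in electronic energy, above the reactant at its lowest located minimum. The blind forecast of 18.0 kcal/mol for the barrier in electronic energy above the reactant at its lowest located minimum at ωB97M-V/def2-TZVP//B3LYP-D3(BJ)/def2-SVP in the gas phase lies 6.6 kcal/mol over the calculated value. Over the whole step the calculation has a reaction energy of -37.2 kcal/mol at ωB97M-V/def2-TZVP//B3LYP-D3(BJ)/def2-SVP in the gas phase, in electronic energy, between the separate, relaxed molecules of the two sides. The saddle point itself is characterised by a single imaginary frequency of 520i cm-1, and the path has a single stage.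

The next question is how far the two carbon-nitrogen bonds have opened on the way to that saddle point. The optimised reactant has a C1-N7 distance of 1.49 Å at the reactant end of the path, and the saddle point brings a C1-N7 distance of 1.84 Å at the transition state. The forecast of 2.08 Å for C1-N7 is 0.24 Å longer than the calculated value. On the other side of the bicycle the optimised structures give an N9-C2 distance of 1.48 Å at the reactant end of the path and an N9-C2 distance of 1.78 Å at the transition state. The forecast of 1.98 Å for N9-C2 is 0.20 Å longer than the calculated value. N9-C2 at the transition state, 1.78 Å, is shorter than C1-N7, 1.84 Å.

Distances are one measure of these changes, and a second one comes from the electrons. For that second measure, by bond order is meant the Wiberg bond order in the IAO basis, by charge the IAO charge, at B3LYP-D3(BJ)/def2-SVP. The saddle point shows C1-N7 with a bond order of 0.54 at the transition state and N9-C2 with a bond order of 0.60. The ring bonds show C1-N5 with a bond order of 1.26, C2-N4 with a bond order of 1.27 and N4-N5 with a bond order of 1.56. The leaving unit shows N7-N9 with a bond order of 2.35. The motion across the saddle point divides between the two bonds: of the stretching of the two breaking bonds in the imaginary mode, C1-N7 makes up 47%, and of the stretching of the two breaking bonds in the imaginary mode, N9-C2 makes up 53%. C1-N7 has covered 43% of the way to its product bond order at the transition state, and N9-C2 has covered 39% of the way to its product bond order. On average the two breaking bonds stand at 41% of their change in bond order. C1-N7 and N9-C2 are about equally far along at the transition state. The blind forecast that the transition state would be early does not hold: this is a central transition state.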